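`CC(C)(C)[C:7](/[CH:9]=[C:3](/C)[O:8][CH:5]=O)=[O:2]`

The bonds to be made and broken, O2-C5 and O8-C5, belong to this reaction: `CC(C)(C)[C:7](/[CH:9]=[C:3](/C)[O:8][CH:5]=O)=[O:2]>>CC(C)(C)/[C:7](=[CH:9]/[C:3](C)=[O:8])[O:2][CH:5]=O`. The reactant carries a formyl group on O8: its carbon, C5, bears a hydrogen and a doubly bonded oxygen without a label. O8 sits on C3, an alkene carbon that bears a methyl group. C3 is double-bonded to C9, a carbon with one hydrogen, and C9 is joined to C7, the carbonyl carbon of a ketone whose oxygen is O2. C7 bears a tert-butyl group. The formyl group passes from one oxygen to the other: O8-C5 breaks and O2-C5 forms. Along the chain between these two oxygens, C3-O8 rises to a double bond, C9-C3 drops to a single bond, C7-C9 rises to a double bond and O2-C7 drops to a single bond. In the product, O2 now bears the formyl group, C7 is an alkene carbon, and O8 is the oxygen of an acetyl group on C9. The numbers of 38 reactions of our own computing, each, as drawn, a 1,5-shift of an acyl group between the two oxygens of an enol ester of a 1,3-dicarbonyl compound, stand together on a card (a summary in numbers, counted over reactions of one class) of this reaction's class; they all start from an enol formate, acetate or other ester formed at the acetyl group of a 1,3-diketone, or an enol acetate formed at the formyl group of a 3-oxoaldehyde; they have 9 to 13 non-hydrogen atoms in all. The setting: electronic energy, ωB97M-V/def2-TZVP//B3LYP-D3(BJ)/def2-SVP, the gas phase; a barrier is measured from the minimum at the reactant end of the path. The barriers on the card centre on a median of 14.3 kcal/mol and, for eight of ten, stay between 11.6 kcal/mol and 15.7 kcal/mol. How far the median of the others carries as an estimate, the members show: left out in turn and given it, they are missed by 1.5 kcal/mol on the mean; for 71% of them it lies within two kcal/mol. Made without this reaction, the estimate is 14.4 kcal/mol. 11.6 kcal/mol is the barrier from this reaction's own calculation. The range of eight in ten of the card's barriers has this one at its lower edge, within 0.1 kcal/mol of that end. Estimate and calculation lie 2.8 kcal/mol apart, the estimate too high; on the mean the card errs by 1.5 kcal/mol, so this miss is the larger. At the saddle point, for O2-C5 the card's middle eight tenths run from 1.67 Å to 1.77 Å, the card's estimate is 1.74 Å, the calculated length 1.67 Å; for O8-C5 the card's middle eight tenths run from 1.67 Å to 1.78 Å, the card's estimate is 1.74 Å, the calculated length 1.67 Å.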